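Notes to self on the vinyl transfer between `O=CO` and `C=CC(C)N`, labelled `O[CH:5]=[O:1].C=[CH:3][CH:7](C)[NH2:6]>>[H]/[N:6]=[CH:7]/C.C=[CH:3][CH:5](O)[OH:1]`.

Start with what the drawings show. In the acid partner, C5 carries a hydroxyl group, one hydrogen and the doubly bonded oxygen O1. In the amine partner, C7 carries four different things: a methyl group, the amino nitrogen N6, a hydrogen and the vinyl group, which is attached through C3. H6 is one of the hydrogens on N6. On the product side the vinyl group sits on C5, which now bears two hydroxyl groups, and what remains of the amine is the imine `[H]/N=C/C`.

Bond bookkeeping. C5-C3 forms and O1-H6 forms. C3-C7 breaks and H6-N6 breaks. C7-N6 rises to a double bond, and C5-O1 drops to a single bond. The reacting atoms N6, H6, O1, C5, C3 and C7 make a ring of six atoms at the transition state.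

What would one say from the structures alone? The forecaster reasoned that cutting a strong carbon-carbon single bond should be costly, and it thought the vinyl group a poor fragment to send off. It expected the cyclic arrangement to help only somewhat, so the barrier should come out above that of a simple addition or proton transfer. On timing, the forecaster argued that H6 would stay on N6 until O1 had started to pick up negative charge. That charge should arrive once C3 starts to bond to C5, so the forecaster expected C5-C3 to change before H6-N6. It pictured the hydrogen shift as a second phase of a path that would run in two stages. The forecaster also reasoned that a strong bond is broken for products it thought not strongly favoured, so the transition state should be late.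

Now the calculation. Conventions to keep straight: what follows is electronic energy at B3LYP-D3(BJ)/def2-SVP in the gas phase wherever nothing else is named, with each barrier counted from the complex of the two partners; charges are IAO charges and bond orders are Wiberg bond orders in the IAO basis.

The place to look is the top of the profile, with the two carbon-carbon contacts at C3 set against the two bonds to H6: 50% into the stretch of the path in which the bonds change, the electronic energy at B3LYP-D3(BJ)/def2-SVP in the gas phase stands at 60.2 kcal/mol above the complex of the two partners; C5-C3 is 1.77 Å long (bond order 0.66), O1-H6 is 1.51 Å long (0.19), C3-C7 is 2.04 Å long (0.44), H6-N6 is 1.08 Å long (0.71). As to where the top lies, the transition state comes at 50% of the stretch of the path in which the bonds change. The blind forecast that the transition state would be late does not hold: judged by how far the bond changes have come, the transition state is central.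

The height of the climb is a 60.2 kcal/mol barrier in electronic energy above the complex of the two partners at B3LYP-D3(BJ)/def2-SVP in the gas phase. On the same geometries the second method gives a 67.5 kcal/mol barrier in electronic energy above the complex of the two partners at ωB97M-V/def2-TZVP//B3LYP-D3(BJ)/def2-SVP in the gas phase. Regarding the height, the blind forecast of 50.0 kcal/mol for the barrier in electronic energy above the complex of the two partners at B3LYP-D3(BJ)/def2-SVP in the gas phase was 10.2 kcal/mol too low.

Next question: which bonds have moved how far at the top? For the new carbon-carbon bond against the amine hydrogen, C5-C3 is further along than H6-N6 at the transition state. For the two bonds to H6, at the transition state, H6-N6 and O1-H6 are about equally far along.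

Midpoints of the two bonds that the timing question is about: C5-C3 is half changed at 40% of the stretch of the path in which the bonds change, and H6-N6 is half changed at 64% of that stretch. Concerning the sequence, the blind forecast that C5-C3 would change before H6-N6 along the path holds: along the path C5-C3 changes before H6-N6. On the number of phases in the path: the forecast that the path would run in two stages does not hold: along the path the bonds change in one stage.

Finally the product end, where the thing to check is where H6 sits between O1 and N6 and how far apart C3 and C7 stand: 98% into the stretch of the path in which the bonds change, the electronic energy at B3LYP-D3(BJ)/def2-SVP in the gas phase stands at 31.3 kcal/mol above the complex of the two partners; C5-C3 is 1.53 Å long (bond order 0.97), O1-H6 is 0.99 Å long (0.70), C3-C7 is 2.49 Å long (0.06), H6-N6 is 1.60 Å long (0.18).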